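Look at the structures as drawn, and ask what sits on the reacting atoms. Here is the hydrogen member: `C[N+:3](=[CH2:2])[CH2-:5].CC(=O)N[CH:9]=[CH2:8]>>CC(=O)N[C@@H:9]1[CH2:5][N:3](C)[CH2:2][CH2:8]1`. In the dipole, N3 carries a methyl group and stands between C2 and C5, both bare methylene ends. In the alkene, C9 carries the acetamido group and C8 is a bare methylene. Two bonds form, C2-C8 and C5-C9, and a ring of five atoms closes.

What changes in the second member? One group: the acetyl member starts from `C/[N+:3]([CH2-:5])=[CH:2]\[C:10](C)=[O:7]`, with an acetyl group in place of a hydrogen on C2. You see that the group stands on an atom that gains a bond, next to N3. The alkene stays as it was.

What would you forecast from the structures alone? The forecaster reasoned that the acetyl group would spread the dipole's negative charge onto the carbonyl oxygen. It expected that this would settle the separated dipole. That gain should be paid back once the bond to C2 formed and the conjugation was interrupted, and the barrier from the separated molecules should go up. The forecaster concluded that the hydrogen member would have the lower barrier, and it guessed a size for the gap.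

Unless something else is named, barriers are counted from the separated molecules and given in electronic energy, in the gas phase, at ωB97M-V/def2-TZVP//B3LYP-D3(BJ)/def2-SVP. The blind forecast that the hydrogen member would have the lower barrier holds: the barrier in electronic energy above the separated molecules at ωB97M-V/def2-TZVP//B3LYP-D3(BJ)/def2-SVP in the gas phase for the hydrogen member, 1.9 kcal/mol, is lower than that for the acetyl member, 4.3 kcal/mol. As for the size of the gap, the blind forecast of 3.0 kcal/mol for the gap by which the hydrogen member would lie below the other, both barriers taken in electronic energy above the separated molecules at ωB97M-V/def2-TZVP//B3LYP-D3(BJ)/def2-SVP in the gas phase, came out 0.6 kcal/mol too large, which counts as a hit. In the calculation, the barrier in electronic energy above the separated molecules at ωB97M-V/def2-TZVP//B3LYP-D3(BJ)/def2-SVP in the gas phase of the acetyl member lies 2.4 kcal/mol above that of the hydrogen member.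

Now go to the two transition states. The bond orders are of Wiberg's kind, in the IAO basis and the charges are IAO charges, at B3LYP-D3(BJ)/def2-SVP. The transition state is early in both members. How do the two new bonds stand in the hydrogen member? C2-C8 and C5-C9 are about equally far along at the transition state of the hydrogen member. How evenly do the bonds change across the pair? The synchronicity at the transition state of the hydrogen member, 0.96, is larger than that at the transition state of the acetyl member, 0.87. The two members are about the same in the mean share of their change in bond order that the two forming bonds have made, the charge on C8 and the charge on C9, all at the transition state.

Where does each step end? The reaction energy in electronic energy between the separate, relaxed molecules of the two sides at ωB97M-V/def2-TZVP//B3LYP-D3(BJ)/def2-SVP in the gas phase for the acetyl member, -58.4 kcal/mol, is higher than that for the hydrogen member, -72.4 kcal/mol. A second pair of barriers belongs here: the barrier in electronic energy above the separated molecules at B3LYP-D3(BJ)/def2-SVP in the gas phase for the acetyl member, 1.4 kcal/mol, is higher than that for the hydrogen member, -1.6 kcal/mol.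

Now the dipole's carbons. The acetyl group stands on C2, and that is the atom to ask about next. What charge does it carry? The charge on C2 at the transition state of the acetyl member, -0.17 e, is more positive than that at the transition state of the hydrogen member, -0.28 e. And at C5, the other end of the dipole? The charge on C5 at the transition state of the acetyl member, -0.19 e, is more positive than that at the transition state of the hydrogen member, -0.31 e.

Does the charge on C5 go along with the barrier here?

In this pair the lower barrier in electronic energy above the separated molecules at ωB97M-V/def2-TZVP//B3LYP-D3(BJ)/def2-SVP in the gas phase goes with the more negative charge on C5 at the transition state.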